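The bonds that have to be made and broken can be read off `CO[Si:7]C.CC[SiH3:4]>>CC[SiH2:4][Si@H:7](C)OC`: Si7-Si4 forms, Si7-H4 forms and Si4-H4 breaks. As drawn, Si7 starts with two groups on it, a methyl group and a methoxy group. In the product it carries four: those two, plus Si4 and H4. Si4 keeps its ethyl group and two of its three hydrogens. As drawn, from left to right, this step is an insertion of a silylene into the Si-H bond of a hydrosilane. The silylene in this step bears a group bonded through oxygen on its silicon.

How high is the barrier to these three bond changes, and what energy separates the two sides of the step? The saddle point and the minima on both sides were optimised at B3LYP-D3(BJ)/def2-SVP, and every other level in this text is a single point on those geometries. The level is B3LYP-D3(BJ)/def2-SVP in the gas phase, the energies are given in electronic energy and a barrier is counted from the separated molecules, unless something else is named. For the saddle point, the calculation finds a barrier that comes to 9.5 kcal/mol in electronic energy above the separated molecules at B3LYP-D3(BJ)/def2-SVP in the gas phase. For the step as a whole, it finds a reaction energy of -39.8 kcal/mol in electronic energy between the separate, relaxed molecules of the two sides at B3LYP-D3(BJ)/def2-SVP in the gas phase.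

What do those geometries give when the basis set is changed and the functional stays? On those geometries the calculation yields a barrier that comes to 8.7 kcal/mol in electronic energy above the separated molecules at B3LYP-D3(BJ)/def2-TZVP//B3LYP-D3(BJ)/def2-SVP in the gas phase. The two sides of the step are then separated by a reaction energy of -39.4 kcal/mol in electronic energy between the separate, relaxed molecules of the two sides at B3LYP-D3(BJ)/def2-TZVP//B3LYP-D3(BJ)/def2-SVP in the gas phase. Going from B3LYP-D3(BJ)/def2-SVP to B3LYP-D3(BJ)/def2-TZVP//B3LYP-D3(BJ)/def2-SVP, in electronic energy in the gas phase, moves the barrier, counted from the separated molecules, by 0.8 kcal/mol: the two values count as about the same.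

What happens to the same saddle point under a second functional? Here the computed result is a barrier that comes to 8.7 kcal/mol in electronic energy above the separated molecules at M06-2X/def2-TZVP//B3LYP-D3(BJ)/def2-SVP in the gas phase. Between reactants and product stands a reaction energy of -39.2 kcal/mol in electronic energy between the separate, relaxed molecules of the two sides at M06-2X/def2-TZVP//B3LYP-D3(BJ)/def2-SVP in the gas phase. Going from B3LYP-D3(BJ)/def2-SVP to M06-2X/def2-TZVP//B3LYP-D3(BJ)/def2-SVP, in electronic energy in the gas phase, moves the barrier, counted from the separated molecules, by 0.8 kcal/mol: the two values count as about the same.

A third functional remains, and it comes with three basis sets. What does it give with the basis set of the geometries? On the same geometries there is a barrier that comes to 9.2 kcal/mol in electronic energy above the separated molecules at ωB97X-D/def2-SVP//B3LYP-D3(BJ)/def2-SVP in the gas phase. For the step as a whole there is a reaction energy of -42.0 kcal/mol in electronic energy between the separate, relaxed molecules of the two sides at ωB97X-D/def2-SVP//B3LYP-D3(BJ)/def2-SVP in the gas phase. Going from B3LYP-D3(BJ)/def2-SVP to ωB97X-D/def2-SVP//B3LYP-D3(BJ)/def2-SVP, in electronic energy in the gas phase, moves the barrier, counted from the separated molecules, by 0.3 kcal/mol: the two values count as about the same.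

And with the second basis set, the one used for the two earlier single points? The saddle point now stands at a barrier that comes to 8.1 kcal/mol in electronic energy above the separated molecules at ωB97X-D/def2-TZVP//B3LYP-D3(BJ)/def2-SVP in the gas phase. The two sides are separated by a reaction energy of -41.8 kcal/mol in electronic energy between the separate, relaxed molecules of the two sides at ωB97X-D/def2-TZVP//B3LYP-D3(BJ)/def2-SVP in the gas phase. Going from B3LYP-D3(BJ)/def2-SVP to ωB97X-D/def2-TZVP//B3LYP-D3(BJ)/def2-SVP, in electronic energy in the gas phase, lowers the barrier, counted from the separated molecules, by 1.4 kcal/mol.

What remains is the third basis set, on the same geometries and with the same functional. The calculation arrives at a barrier that comes to 10.5 kcal/mol in electronic energy above the separated molecules at ωB97X-D/6-311+G(d,p)//B3LYP-D3(BJ)/def2-SVP in the gas phase. For reactants and product, those geometries give a reaction energy of -40.5 kcal/mol in electronic energy between the separate, relaxed molecules of the two sides at ωB97X-D/6-311+G(d,p)//B3LYP-D3(BJ)/def2-SVP in the gas phase.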